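In the reaction `COC(=O)[C:3]1=[CH:1][CH:7]=[CH:2]C1.C[N:6]=[CH2:5]>>COC(=O)[C@:3]12C[C@H:2]([CH:7]=[CH:1]1)[CH2:5][N:6]2C`, a methyl ester group sits on C3 and a methyl group on N6, C5 is a methylene end, and C2 bears one hydrogen. As drawn, from left to right, this step is a hetero-Diels-Alder reaction of a diene with a heterodienophile. On the left, `COC(=O)[C:3]1=[CH:1][CH:7]=[CH:2]C1` is a cyclopentadiene that carries the ester group on C3. Its two double bonds are C1-C3 and C2-C7, linked by the single bond C7-C1, and its ring methylene carbon joins C2 to C3. Its partner `[CH2:5]=[N:6]C` is an imine with C5-N6 as its double bond. On the right stands one bicyclic amine, `COC(=O)[C@:3]12[CH:1]=[CH:7][C@H:2]([CH2:5][N:6]1C)C2`. The new bonds are C2-C5 and C3-N6, and they close a six-membered ring that runs through C3, C1, C7, C2, C5 and N6. The ring methylene carbon spans this ring as a one-carbon bridge between C2 and C3. C1-C3 drops to a single bond, C2-C7 drops to a single bond, and C5-N6 drops to a single bond. C7-C1 rises to a double bond. In the product, C3 has four neighbours: the ester carbon, C1, N6 and the bridge carbon. C2 is bonded to C7, C5, the bridge carbon and one hydrogen, and N6 is bonded to C3, C5 and the methyl carbon. The energies are electronic, in the gas phase; the two levels differ in how the energy is computed, not in the structures: the geometries are those of B3LYP-D3(BJ)/def2-SVP; by reaction energy is meant the difference between the separate, relaxed molecules of the two sides. The reaction energy of this step is -13.5 kcal/mol at B3LYP-D3(BJ)/def2-SVP, -5.9 kcal/mol at B3LYP-D3(BJ)/def2-TZVP: a shift of +7.6 kcal/mol. In this class, with 648 steps counted, the median shift is +6.6 kcal/mol and eight of ten fall between +4.2 kcal/mol and +7.8 kcal/mol; this step, one of those counted, lies inside that span. For a further step in this class, its reaction energy at B3LYP-D3(BJ)/def2-SVP plus 6.6 kcal/mol stands for the one at B3LYP-D3(BJ)/def2-TZVP, allowing 2.4 kcal/mol, as far as that span reaches from the median; the margin is on the shift between the two levels alone, not on how accurate either level is. Applied to this step, the rule turns -13.5 kcal/mol into -6.9 kcal/mol (plus 6.6 kcal/mol); at B3LYP-D3(BJ)/def2-TZVP the calculation gives -5.9 kcal/mol, 1.0 kcal/mol away, inside the margin. With the geometries unchanged, a better level, ωB97M-V/def2-TZVP, gives this step a reaction energy of -16.3 kcal/mol.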